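How do these two molecules join into one ring, and where along the way does the transition state lie?

Good question, and the patient way to answer it is to begin at the reactant end and simply read the drawing: `C/[N+:2]([CH2-:7])=[CH:3]/C#N.CO[C:1](C)=[CH2:5]>>CO[C@@:1]1(C)[C@H:3](C#N)[N:2](C)[CH2:7][CH2:5]1`. Take the left side atom by atom. One molecule has N2 with a formal positive charge. N2 is double-bonded to C3, singly bonded to C7, and carries a methyl group. C7 is a methylene end with a formal negative charge, and C3 bears the cyano group. The other molecule has a double bond between C1 and C5; C1 also carries a methoxy group and a methyl group, and C5 is a methylene end.

Now the right side. The molecule there has a five-membered ring and no formal charges. Walk round that ring and you meet N2, C3, C1, C5 and C7. C1 and C3 each hold four different groups on the right. It helps to name what stays untouched: the cyano group remains on C3, the methyl group remains on N2, and C1 keeps its methoxy and methyl groups.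

The step drawn here, read from left to right, is a 1,3-dipolar cycloaddition of an azomethine ylide to an alkene.

Comparing the two sides, two bonds form, C3-C1 and C7-C5, and C1-C5 and N2-C3 each drop to a single bond.

Two conventions come next. Unless something else is named, barriers are counted from the complex of the two partners and given in electronic energy, in the gas phase, at B3LYP-D3(BJ)/def2-SVP. The bond orders are of Wiberg's kind, in the IAO basis.

Now keep your eye on the four atoms that carry the new bonds, C3, C1, C7 and C5: at 3% of the stretch of the path in which the bonds change, the electronic energy at B3LYP-D3(BJ)/def2-SVP in the gas phase is 3.0 kcal/mol above the complex of the two partners, with C3-C1 at 3.05 Å (bond order 0.04), C7-C5 at 2.71 Å (0.07).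

The path has a single stage.

Where does the transition state lie? The transition state comes at 34% of the stretch of the path in which the bonds change. How far have the bond changes come there? Judged by how far the bond changes have come at the transition state, 29% on average (under 40% early, over 60% late), the transition state is early; the per cent of the stretch says where it lies on the way, which is another measure. How high is it? The climb comes out as an 8.1 kcal/mol barrier above the complex of the two partners, in electronic energy at B3LYP-D3(BJ)/def2-SVP in the gas phase. A second level gives a 10.8 kcal/mol barrier above the complex of the two partners, in electronic energy at ωB97M-V/def2-TZVP//B3LYP-D3(BJ)/def2-SVP in the gas phase.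

Now turn once more to C3-C1 and C7-C5: at 98% of the stretch of the path in which the bonds change, the electronic energy at B3LYP-D3(BJ)/def2-SVP in the gas phase is 32.7 kcal/mol below the complex of the two partners, with C3-C1 at 1.80 Å (bond order 0.81), C7-C5 at 1.56 Å (0.98).

The path goes on beyond the point at 98% of that stretch: the energy there is still 8.6 kcal/mol above the minimum at the product end of the path. The whole step comes to a -41.3 kcal/mol reaction energy between the minima at the two ends of the path, in electronic energy at B3LYP-D3(BJ)/def2-SVP in the gas phase. With the geometries unchanged, a better level, ωB97M-V/def2-TZVP, gives this step a reaction energy of -50.2 kcal/mol.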